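Question: given only the drawn structures of `C[CH2:8][C:6]1(N)[O:4][CH:2]1[CH:3]=[C:5]=N>>[H]/N=[C:5](\[CH:3]=[CH:2]/[C:6](N)=[O:4])[CH2:8]C`, how high is the barrier, how long are the two bonds to the migrating carbon at the saddle point, and where does the transition state stand between the two sides?

The forecaster could see the reactant `C[CH2:8][C:6]1(N)[O:4][CH:2]1[CH:3]=[C:5]=N`, the product `[H]/N=[C:5](\[CH:3]=[CH:2]/[C:6](N)=[O:4])[CH2:8]C`, and the list of bonds that change. It could see no energy, no distance and no bond order. The drawn structures show this much. In the reactant C6, O4 and C2 make a three-membered ring, C6 carries the amino group and the ethyl group through C8, and C2 carries the chain of C3 and C5. In the product C8-C5 forms, C8-C6 breaks and C2-O4 breaks. C6-O4 rises to a double bond, C2-C3 rises to a double bond, and C5-C3 drops to a single bond. The product is one open-chain molecule.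

The forecaster reasoned that opening the small ring, making an amide at C6 and turning the cumulated chain into a conjugated one would release much energy. It reasoned that the amino group would feed electron density into the forming carbonyl group, and that C5 would readily accept an incoming alkyl carbon. From so strong a drive it expected an early transition state. The forecaster thought that shifting a saturated carbon between two centres would carry a cost, but it expected that cost to be eased because ring opening and amide formation would come in the same motion. For the geometry it expected the old bond C8-C6 to be stretched but only modestly weakened, and the new bond C8-C5 was expected to be still long.

Now the calculation, geometry first. At the saddle point the reacting atoms form a ring of six atoms, and the calculation gives 2.44 Å for C8-C5 and 2.02 Å for C8-C6 and 2.22 Å for C2-O4 at the transition state. For what comes next, by bond order is meant the Wiberg bond order in the IAO basis, by charge the IAO charge, at B3LYP-D3(BJ)/def2-SVP on the data set's geometries. On how far each bond to C8 has come: C8-C5 has made 22% of its change in bond order at the transition state, and C8-C6 has made 48% of its change in bond order. For the ring bond to oxygen, C2-O4 has made 83% of its change in bond order. Over all three, on average the three forming and breaking bonds stand at 51% of their change in bond order. The calculation also gives C6-O4 with a bond order of 1.37 and C2-C3 with a bond order of 1.62.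

On the energies, what follows is electronic energy at B3LYP-D3/TZVP in the gas phase wherever nothing else is named, with each barrier counted from the reactant as the data set optimised it on its own. The RGD1 data set gives the energies, at B3LYP-D3/TZVP; ours, on the set's geometries, are the bond orders and charges, at B3LYP-D3(BJ)/def2-SVP; the set assigned the saddle point to this reaction with a trained classifier, and it reports no path followed from it at a DFT level. For the forward direction the calculation gives a barrier in electronic energy at B3LYP-D3/TZVP in the gas phase (above the reactant as the data set optimised it on its own) that comes to 61.8 kcal/mol. Between the two sides it gives a reaction energy of -47.1 kcal/mol in electronic energy at B3LYP-D3/TZVP in the gas phase (between the molecules of the two sides, each as the data set optimised it on its own). For the way back it gives a reverse barrier of 108.9 kcal/mol in electronic energy at B3LYP-D3/TZVP in the gas phase (above the product as the data set optimised it on its own).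

The verdicts, item by item. On the forming bond: the blind forecast of 2.25 Å for C8-C5 at the transition state came out 0.19 Å too short. On the breaking bond to C8: the forecast of 2.05 Å for C8-C6 came out 0.03 Å too long, which counts as a hit. On the place of the saddle point: the blind forecast that the transition state would be early does not hold: the saddle point is central. On the barrier: the blind forecast of 28.0 kcal/mol for the barrier in electronic energy at B3LYP-D3/TZVP in the gas phase (above the reactant as the data set optimised it on its own) came out 33.8 kcal/mol too low.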